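`[O:8]=[CH2:6].C1[CH2:7][CH:2]1[NH2:3]`

Notes for later, on one saddle point seen at several levels.

Bonds to make and break: C6-C7 forms and O8-H3 forms, while C7-C2 breaks and N3-H3 breaks. C2-N3 rises to a double bond, and C6-O8 drops to a single bond. The reactants are `[CH2:6]=[O:8]` and `[NH2:3][CH:2]1C[CH2:7]1`, and the product is `[H]/[N:3]=[CH:2]/C[CH2:7][CH2:6][OH:8]`. Reading the drawings: C2 carries the nitrogen N3, and C2 and C7 are neighbours in the three-membered ring of the amine. H3 starts on N3 and ends on O8. C6 is the carbon of the carbonyl group and ends up bonded to C7. So the ring opens at C7-C2, and the product is an open chain of four carbons with N3 at one end and O8 at the other.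

At the saddle point, the reacting atoms C6, C7, C2, N3, H3 and O8 form a ring of six atoms. This saddle point and the minima on both sides were optimised at B3LYP-D3(BJ)/def2-SVP. Every other level here is a single-point energy on those geometries.

What does the step cost at the geometry's own level? What do the other levels give for this saddle point? And how large is each shift against the geometry's own level?

Energies are given in electronic energy at B3LYP-D3(BJ)/def2-SVP in the gas phase, unless something else is named, and a barrier is counted from the separated molecules.

For the geometry's own level, the calculation finds a barrier in electronic energy above the separated molecules at B3LYP-D3(BJ)/def2-SVP in the gas phase that comes to 28.2 kcal/mol. Leaving out the dispersion term and keeping the basis set brings a barrier in electronic energy above the separated molecules at B3LYP/def2-SVP//B3LYP-D3(BJ)/def2-SVP in the gas phase that comes to 33.3 kcal/mol.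

Two further levels use another functional and another basis set. The first of these yields a barrier in electronic energy above the separated molecules at M06-2X/def2-TZVP//B3LYP-D3(BJ)/def2-SVP in the gas phase that comes to 38.1 kcal/mol. The second comes out with a barrier in electronic energy above the separated molecules at ωB97M-V/def2-TZVP//B3LYP-D3(BJ)/def2-SVP in the gas phase that comes to 37.3 kcal/mol.

Now the shifts against the geometry's own level, in the same order. For the dispersion term, at B3LYP-D3(BJ)/def2-SVP, in electronic energy, the D3(BJ) dispersion term lowers the barrier, counted from the separated molecules, by 5.0 kcal/mol. For the next level in line, in electronic energy in the gas phase, the change from B3LYP-D3(BJ)/def2-SVP to M06-2X/def2-TZVP//B3LYP-D3(BJ)/def2-SVP raises the barrier, counted from the separated molecules, by 9.8 kcal/mol. And for the remaining level, in electronic energy in the gas phase, the change from B3LYP-D3(BJ)/def2-SVP to ωB97M-V/def2-TZVP//B3LYP-D3(BJ)/def2-SVP raises the barrier, counted from the separated molecules, by 9.1 kcal/mol.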